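`C/[N:8]=[N+:3](\C)[N-:2]C1CC1.C1C[CH:9]=[CH:6]O1>>C[N:8]1[N:3](C)[N:2](C2CC2)[C@@H:6]2OCC[C@H:9]12`

`C/[N:8]=[N+:3](\C)[N-:2]C(=O)C(F)(F)F.C1C[CH:9]=[CH:6]O1>>C[N:8]1[N:3](C)[N:2](C(=O)C(F)(F)F)[C@H:6]2OCC[C@@H:9]12`

The pair shown is made of two reactions of a single class: from left to right as drawn, a 1,3-dipolar cycloaddition of an azimine to an alkene each time.

The cyclopropyl member and the trifluoroacetyl member start from the same alkene, a five-membered ring with one oxygen in it. Its double bond is C9-C6, and C6 is the carbon bonded to that oxygen. Beside it, on the left-hand side of each reaction, stands an azimine: a chain of three nitrogens, N8, N3 and N2, with a methyl group on N8, another on N3, a double bond between N8 and N3, a formal plus on N3 and a formal minus on N2.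

The right-hand side of each reaction is a single molecule with two fused rings. Two bonds form: N8-C9 and N2-C6. C9-C6 drops to a single bond, and N8-N3 drops to a single bond. The formal charges on N3 and N2 are gone. The three nitrogens, C6 and C9 now make up a new five-membered ring, and it shares the C6-C9 bond with the oxygen ring.

The one group that changes from member to member stands on N2. In the cyclopropyl member it is a three-membered carbon ring, bonded to N2 through one of its carbons. In the trifluoroacetyl member a carbonyl carbon is bonded to N2, and the trifluoromethyl group on that carbon lies one atom further off. On both sides of each reaction the group sits directly on N2, one end of the new N2-C6 bond.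

The structures of reactants and products were optimised once, at B3LYP-D3(BJ)/def2-SVP, and both levels use them; the four reaction energies are electronic energies, computed for the gas phase; which member has the lower, that is the more negative, reaction energy is said only for differences above 1.0 kcal/mol; one definition serves both members: right-hand side less left-hand side, taken between the separate, relaxed molecules of the two sides.

Taken at B3LYP-D3(BJ)/def2-SVP, the reaction energy is -50.4 kcal/mol in the cyclopropyl member's case and -43.4 kcal/mol in the trifluoroacetyl member's; the cyclopropyl member's reaction energy is the lower of the two, by 7.0 kcal/mol.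

At B3LYP-D3(BJ)/def2-TZVP, -40.4 kcal/mol is computed as the reaction energy of the cyclopropyl member, -32.6 kcal/mol as that of the trifluoroacetyl member; the difference comes to 7.8 kcal/mol, and the lower value belongs to the cyclopropyl member.

The difference, the trifluoroacetyl member's reaction energy less the cyclopropyl member's, is itself a reaction energy: that of a formal exchange, the trifluoroacetyl member's reaction run forwards and the cyclopropyl member's run backwards.

On going from B3LYP-D3(BJ)/def2-SVP to B3LYP-D3(BJ)/def2-TZVP the reaction energy of the cyclopropyl member shifts by +10.0 kcal/mol, the one of the trifluoroacetyl member by +10.8 kcal/mol; the difference between the two changes by 0.8 kcal/mol, from +7.0 kcal/mol to +7.8 kcal/mol.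

From 214 reactions of this class 289 pairs were formed and counted: the median shift of a reaction energy is 10.1 kcal/mol in size, the median change of a difference 0.6 kcal/mol; eight in ten differences change by 1.4 kcal/mol or less; ranking is possible at B3LYP-D3(BJ)/def2-SVP for 224 pairs: at B3LYP-D3(BJ)/def2-TZVP the ranking comes out the same in 201, opposite in 1, too close to call in 22; this pair is part of that count.

For a pair of the class that was not counted, estimate the difference at B3LYP-D3(BJ)/def2-TZVP by the one at B3LYP-D3(BJ)/def2-SVP; eight times out of ten the two lie within 1.4 kcal/mol; in 201 of the 224 ranked pairs the lower member stays the same; for a single reaction energy the median shift is 10.1 kcal/mol, two times the difference's 0.6 kcal/mol or more; whether either level is right in itself, these counts do not say.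

Carried over unchanged, this pair's difference would be off by 0.8 kcal/mol, within the 1.4 kcal/mol allowed; the ranking is the same both times: the cyclopropyl member lies lower at B3LYP-D3(BJ)/def2-SVP and at B3LYP-D3(BJ)/def2-TZVP.

How often such an estimate holds was counted on some computed cases of the class; for further cases it may hold less often.

The reaction energies are better taken from ωB97M-V/def2-TZVP, which on the same geometries gives -53.0 kcal/mol for the cyclopropyl member and -44.5 kcal/mol for the trifluoroacetyl member.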